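The reactant end of the path holds two molecules, `[Cl:4][C:8][Cl:3]` and `CCOC(=O)[C:1]#[CH:2]`. The carbene carbon C8 carries two chlorine atoms, Cl3 and Cl4, and no hydrogen. In the alkyne, C1 and C2 are joined by a triple bond as drawn. C2 carries one hydrogen, and C1 carries the ester group, attached through its carbonyl carbon, with an ethyl group on the ester oxygen. The two alkyne carbons are thus different: one bears hydrogen, the other the ester group.

As drawn, from left to right, this step is an addition of a singlet carbene to an alkyne (a cyclopropene forms).

The drawn product is `CCOC(=O)[C:1]1=[CH:2][C@@:8]1([Cl:4])[Cl:3]`. It contains a three-membered ring with a double bond in it and two chlorine atoms on its remaining ring carbon. Setting the drawings side by side, the ring atoms are C8, C1 and C2. C8-C2 forms and C8-C1 forms, and these are the two new bonds. C2-C1, a triple bond as drawn in the alkyne, is a double bond as drawn in the ring. C1 keeps the ester group and C2 keeps its hydrogen, so the ester group stands on a ring carbon of the double bond, next to the ring carbon that bears hydrogen. Both chlorine atoms stay on C8, and no bond breaks as drawn.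

Several questions are open at this stage. Where along the path does the transition state lie? How high is it? Does the path run in one stage or in several? What do the two new bonds look like on the product side of the transition state? How much energy separates the two ends of the path?

Two conventions apply to what comes next. Barriers are counted from the complex of the two partners; unless something else is named they are given in electronic energy, in the gas phase, at B3LYP-D3(BJ)/def2-SVP. The charges are IAO charges and the bond orders are of Wiberg's kind, in the IAO basis.

The atoms to look at along the path are C8, C1 and C2, through the distance and the bond order of C8-C2 and of C8-C1. In the calculation, 1% into the stretch of the path in which the bonds change, the electronic energy at B3LYP-D3(BJ)/def2-SVP in the gas phase stands at 1.1 kcal/mol above the complex of the two partners; C8-C2 is 2.64 Å long (bond order 0.07), C8-C1 is 2.89 Å long (0.06).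

The next place to look is the top of the climb. The transition state comes at 22% of the stretch of the path in which the bonds change. Judged by how far the bond changes have come, the transition state is early. The climb is a barrier in electronic energy above the complex of the two partners at B3LYP-D3(BJ)/def2-SVP in the gas phase that comes to 2.5 kcal/mol. Beside it stands a barrier in electronic energy above the complex of the two partners at ωB97M-V/def2-TZVP//B3LYP-D3(BJ)/def2-SVP in the gas phase that comes to 5.6 kcal/mol. And the number of stages? The path runs in one stage.

The same two distances and bond orders are the things to read once more on the product side of the transition state. Then 75% into the stretch of the path in which the bonds change, the electronic energy at B3LYP-D3(BJ)/def2-SVP in the gas phase stands at 30.6 kcal/mol below the complex of the two partners; C8-C2 is 1.46 Å long (bond order 1.04), C8-C1 is 2.03 Å long (0.61). The point at 75% of that stretch is not the path's end: its energy stands 33.5 kcal/mol above the minimum at the product end of the path. The step has a -64.1 kcal/mol reaction energy in electronic energy between the minima at the two ends of the path at B3LYP-D3(BJ)/def2-SVP in the gas phase.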